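`C[B:6](C)[C@H:5]1[CH:2]=[CH:1][CH:9]=[C:4]1c1ccc(Br)cc1`

The bond to be made is B6-C2 and the bond to be broken is B6-C5, in `C[B:6](C)[C@H:5]1[CH:2]=[CH:1][CH:9]=[C:4]1c1ccc(Br)cc1>>C[B:6](C)[C@@H:2]1[CH:5]=[C:4](c2ccc(Br)cc2)[CH:9]=[CH:1]1`. The step drawn here, read from left to right, is a [1,5]-sigmatropic shift of a boryl group around a cyclopentadiene ring. The reactant has a five-membered carbon ring, whose atoms run C5, C2, C1, C9, C4 and back to C5. C5 is the one saturated ring carbon: it bears one hydrogen and the boron atom B6, and single bonds join it to C2 and C4. Boron carries two methyl groups as well, and its third bond, the one to C5, is the only link between the dimethylboryl group and the ring. C2-C1 and C9-C4 are the ring double bonds, and the single bond C1-C9 joins them. C2, C1 and C9 each bear one hydrogen, while C4 bears a para-bromophenyl group and no hydrogen. C5 therefore has two different ring neighbours, and the one that receives boron is C2, the neighbour with a hydrogen, and not C4, the neighbour with the aryl group. Four ring bonds change in the same step: C5-C4 rises to a double bond, C1-C9 rises to a double bond, C2-C1 drops to a single bond, and C9-C4 drops to a single bond. No bond of the methyl groups or of the para-bromophenyl group stands among those that change. In the product, C2 is the saturated ring carbon and bears B6 and one hydrogen, while C5 bears one hydrogen and no boron. Geometries from B3LYP-D3(BJ)/def2-SVP; on them electronic energies in the gas phase, barriers from the reactant at its lowest located minimum. The barrier of this step: 4.8 kcal/mol at B3LYP-D3(BJ)/def2-SVP; 3.8 kcal/mol at ωB97M-V/def2-TZVP; the move, -1.0 kcal/mol. Its class, 38 steps computed alike, has a median of -1.2 kcal/mol for that change, with eight of ten from -2.2 kcal/mol to -0.5 kcal/mol: this step lies inside that span. A next step of this class computed alike: its barrier at B3LYP-D3(BJ)/def2-SVP plus the class's median, give or take 1.0 kcal/mol, is what to expect at ωB97M-V/def2-TZVP: it held in eight of ten or more of these steps. This step's own sum, 3.6 kcal/mol, misses its barrier at ωB97M-V/def2-TZVP by 0.2 kcal/mol: within the allowance; without the median added the miss is 1.0 kcal/mol; this step is one of the 38 steps counted.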